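I begin with the drawing: `c1cc(S(=O)(N2Cc3c(C[C@@H]2C(=O)NO)nccn3)=O)ccc1[C:4]#[CH:9].C1CCC(CC1)[N:7]=[N+:6]=[N-:8]>>C1CCCCC1[n:7]1[cH:9][c:4]([n:8][n:6]1)-c1ccc(cc1)S(=O)(=O)N1Cc2nccnc2C[C@@H]1C(=O)NO`. C4 bears the aryl ring. That ring carries the sulfonyl group para to the alkyne. C9 bears only its hydrogen. N7 bears the cyclohexyl ring. N8 is the terminal azide nitrogen, and N6 sits between N7 and N8. As drawn, the step is a cycloaddition of an azide to a terminal alkyne that gives the 1,4-triazole. C9-N7 is a new bond. C4-N8 is a new bond too. The product holds a new five-membered ring.

What should the structures suggest? I take the blind forecast here. The forecaster was given the drawings, the changing bonds, the method and the questions, and no number. The forecaster reasoned that the barrier should come mostly from distorting both partners. It expected the azide to bend from linearity and the alkyne to bend at both carbons. The forecaster reasoned that the para sulfonamide group should lower the alkyne acceptor orbitals. It reasoned that conjugation with the ring should also help slightly. The forecaster expected C9-N7 to be the shorter forming bond. It reasoned that C9 should carry the larger orbital coefficient. The forecaster reasoned that N7 should have the larger coefficient in the azide. The forecaster expected C4-N8 to be the longer forming bond. Both geometries and energies were produced by OrbMol v2 (a neural network potential). The potential was trained to match ωB97M-V/def2-TZVPD. A small network trained on similar steps at the potential's target DFT level corrected both geometries and energies.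

Now I go to the saddle point. The optimised transition state has C9-N7 measuring 2.08 Å and C4-N8 at 2.23 Å. Concerning C9-N7, the forecast of 2.13 Å for C9-N7 came out 0.05 Å too long. The guess of 2.25 Å for C4-N8 ended up 0.02 Å too long.

Lengths alone leave me short of a full picture, so I want bond orders. GFN2-xTB yielded charges and Wiberg bond orders. The forming bonds show a bond order of 0.28 for C9-N7 at the saddle point and a bond order of 0.22 for C4-N8. I read the alkyne and azide bonds there too: a bond order of 2.54 for C9-C4, a bond order of 1.47 for N7-N6 and a bond order of 2.11 for N6-N8. In the product I find a C9-N7 distance of 1.35 Å at the path's end and C4-N8 measuring 1.36 Å at the path's product end.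

That settles the geometry for me. I ask next how high the step is. The scale is gas-phase electronic energy, from the isolated molecules. The height comes out as a 19.1 kcal/mol barrier. The blind guess of 18.0 kcal/mol for the barrier proved 1.1 kcal/mol too low. For the whole step I get an energy of reaction of -76.7 kcal/mol between the separated, relaxed molecules of both sides. One initial conformer stands behind the barrier.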